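`F[B-:1](F)([CH2:3][CH:8]=[CH2:7])[N+:2](Cc1ccncc1)=[CH2:5]`

How high is the barrier of the step below, and how far does that number differ from level to level on one set of optimised structures?

The ring in which the bonds change has six atoms at the saddle point, B1, C3, C8, C7, C5 and N2, in the reaction `F[B-:1](F)([CH2:3][CH:8]=[CH2:7])[N+:2](Cc1ccncc1)=[CH2:5]>>F[B:1](F)[N:2](Cc1ccncc1)[CH2:5][CH2:7][CH:8]=[CH2:3]`. Its shape at the saddle point is a boat. In the reactant, B1 carries two fluorines, C3 and N2, and has a formal negative charge. N2 has a formal positive charge, is double-bonded to C5 and also bears the pyridylmethyl group. C3, C8 and C7 make up a three-carbon chain, with a double bond between C7 and C8. The chain is tied to boron through C3, and C7, the other end, is the carbon that bonds to C5. So C7-C5 forms and C3-B1 breaks. C8-C3 rises to a double bond, C7-C8 drops to a single bond, and N2-C5 drops to a single bond. The product has no formal charges, and its boron carries the two fluorines and N2.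

The step drawn here, read from left to right, is a transfer of the allyl group from boron to the imine carbon within the adduct of an allylborane with an imine, over a ring of six, giving an aminoborane.

The saddle point and the minima on both sides were optimised at B3LYP-D3(BJ)/def2-SVP, and B3LYP/def2-SVP and B3LYP-D3(BJ)/6-31G(d) are single points on those structures. Three questions are open. What does the dispersion term do to the barrier? What does the change of basis set do to it? How high is the barrier at each of the three levels?

Unless something else is named, barriers are counted from the reactant at its lowest located minimum and given in electronic energy, in the gas phase, at B3LYP-D3(BJ)/def2-SVP. Take the dispersion term to begin with: at B3LYP-D3(BJ)/def2-SVP, in electronic energy, the D3(BJ) dispersion term lowers the barrier, counted from the reactant at its lowest located minimum, by 1.3 kcal/mol. Next comes the basis set: going from B3LYP-D3(BJ)/def2-SVP to B3LYP-D3(BJ)/6-31G(d)//B3LYP-D3(BJ)/def2-SVP, in electronic energy in the gas phase, moves the barrier, counted from the reactant at its lowest located minimum, by 0.4 kcal/mol: the two values count as about the same.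

Now the barriers themselves, level by level: one set of structures, the saddle point and the minima on both sides as optimised at B3LYP-D3(BJ)/def2-SVP, gives a barrier in electronic energy above the reactant at its lowest located minimum in the gas phase of 11.8 kcal/mol at B3LYP-D3(BJ)/def2-SVP, 13.1 kcal/mol at B3LYP/def2-SVP and 11.4 kcal/mol at B3LYP-D3(BJ)/6-31G(d).

What energy separates the product from the reactant? The calculation puts the step at a reaction energy of -25.5 kcal/mol in electronic energy between the reactant and the product, each at its lowest located minimum at B3LYP-D3(BJ)/def2-SVP in the gas phase. The first of the single points gives a reaction energy of -26.3 kcal/mol in electronic energy between the reactant and the product, each at its lowest located minimum at B3LYP/def2-SVP//B3LYP-D3(BJ)/def2-SVP in the gas phase. The second gives a reaction energy of -26.1 kcal/mol in electronic energy between the reactant and the product, each at its lowest located minimum at B3LYP-D3(BJ)/6-31G(d)//B3LYP-D3(BJ)/def2-SVP in the gas phase.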